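Exam question: for the step `COC(=O)c1ccc([CH2:4][C:3]Cl)cc1>>COC(=O)c1ccc(/[CH:4]=[CH:3]/Cl)cc1`, what barrier do two kinds of calculation give on one set of geometries, where does the difference between them stand among steps of the same class, and what allowance belongs to a next step of that class?

As drawn, from left to right, this step is a 1,2-shift of hydrogen in a singlet carbene.

H4-C3 forms. H4-C4 breaks. C4-C3 rises to a double bond in the same step. The reactant is a six-membered benzene ring with two substituents on opposite ring positions. One is a methyl ester group, joined to the ring through its carbonyl carbon. The other is a chain of two carbons. Its inner carbon, C4, is a methylene carbon bonded to the ring, to C3, to H4 and to a second hydrogen. Its outer carbon, C3, is the carbene carbon: it carries just two substituents, C4 and a chlorine atom, and it bears no hydrogen. The atom that changes place is H4, which stands on the carbon next to the carbene carbon. The ester group and the ring are drawn alike on both sides of the arrow. What is new in the product is the double bond C4-C3: C3 now bears the chlorine and the former H4, C4 bears the ring and one hydrogen, and the ring and the chlorine are drawn on opposite sides of that double bond.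

Counted from the reactant at its lowest located minimum: electronic energies, gas phase, geometries from B3LYP-D3(BJ)/def2-SVP throughout. This step's barrier reads 7.7 kcal/mol at B3LYP/def2-SVP and 9.0 kcal/mol at B3LYP-D3(BJ)/def2-SVP, a move by +1.3 kcal/mol. In its class, 117 steps computed alike, the same change comes to +0.3 kcal/mol in the median and to between 0.0 kcal/mol and +1.3 kcal/mol in eight of ten: this step lies at the upper edge of that span. Between B3LYP/def2-SVP and B3LYP-D3(BJ)/def2-SVP the class's median move is small, +0.3 kcal/mol: on a next step of this class computed alike it is the allowance that counts: 1.0 kcal/mol around the barrier at B3LYP/def2-SVP with the median added, as in eight of ten or more of these steps. This step's own sum, 8.0 kcal/mol, misses its barrier at B3LYP-D3(BJ)/def2-SVP by 1.0 kcal/mol: within the allowance; without the median added the miss is 1.3 kcal/mol; this step is itself among the 117 steps counted.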